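Read the drawing of the propyl case: `CCC[C:7]([CH:6]=[CH2:3])=[CH2:8].N#C[C:2]#[CH:4]>>CCC[C:7]1=[CH:6][CH2:3][CH:4]=[C:2](C#N)[CH2:8]1`. The methyl case is the same reaction, with `[CH2:3]=[CH:6][C:7](=[CH2:8])C` as the diene and the same alkyne, `[CH:4]#[C:2]C#N`. Now check what sits where. The cyano group is on C2, one of the two alkyne carbons. The alkyl group is on C7, which forms no new bond to the alkyne but stands right beside C8, a reacting end of the diene. C3, the other reacting end, is two bonds away from C7. Two bonds form: C3-C4 and C8-C2. C6-C7 rises to a double bond in the product, while C3-C6 and C7-C8 drop to single bonds and C2-C4 drops from a triple to a double bond. The product ring holds six atoms. Only that one group differs between the two cases: methyl in one, propyl in the other.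

The forecaster reasoned that both alkyl groups would push electrons weakly into the diene and help it meet the cyano-bearing alkyne. It reasoned that the two extra carbons of propyl would sit too far from C8 to change that push by much. It argued that the chain could rotate away from the alkyne. The forecaster thought that propyl should still donate a touch more and make a little extra attractive contact with the alkyne. It concluded that the two barriers would be essentially the same, with propyl very marginally lower.

Unless the sentence names something else, read every energy as electronic energy at ωB97M-V/def2-TZVP on geometries from B3LYP-D3(BJ)/def2-SVP in the gas phase and every barrier as measured from the separated molecules. The blind forecast that the two barriers would come out about the same does not hold: the barrier in electronic energy above the separated molecules at ωB97M-V/def2-TZVP//B3LYP-D3(BJ)/def2-SVP in the gas phase for the methyl member, 20.0 kcal/mol, is higher than that for the propyl member, 18.2 kcal/mol. As for the size of the gap, the blind forecast of 0.3 kcal/mol for the gap between the two barriers in electronic energy above the separated molecules at ωB97M-V/def2-TZVP//B3LYP-D3(BJ)/def2-SVP in the gas phase came out 1.5 kcal/mol too small. Swap methyl for propyl on C7 and the barrier in electronic energy above the separated molecules at ωB97M-V/def2-TZVP//B3LYP-D3(BJ)/def2-SVP in the gas phase of the propyl member lies 1.8 kcal/mol below that of the methyl member.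

Now for the transition states, and how far each new bond has come. The bond orders are of Wiberg's kind, in the IAO basis and the charges are IAO charges, at B3LYP-D3(BJ)/def2-SVP. The bond to ask about is C8-C2, the new bond at the diene end beside the changed group. Its partner is C3-C4, at the other end. C8-C2 at the transition state of the propyl member, 2.52 Å, is longer than C3-C4, 2.15 Å, and C8-C2 at the transition state of the methyl member, 2.51 Å, is longer than C3-C4, 2.13 Å. In the calculation, C3-C4 is further along than C8-C2 at the transition state of the methyl member. Setting the two structures side by side, the two members are about the same in the C3-C4 distance, the C8-C2 distance, the charge on C3, the charge on C8, the charge on C4 and the charge on C2, all at the transition state. Along the path, the transition state is early in both members. Across the whole step, the reaction energy in electronic energy between the separate, relaxed molecules of the two sides at ωB97M-V/def2-TZVP//B3LYP-D3(BJ)/def2-SVP in the gas phase for the methyl member, -69.0 kcal/mol, and that for the propyl member, -69.6 kcal/mol, are about the same. Last come the barriers from the geometry calculation itself: the barrier in electronic energy above the separated molecules at B3LYP-D3(BJ)/def2-SVP in the gas phase for the methyl member, 13.8 kcal/mol, is higher than that for the propyl member, 11.9 kcal/mol.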